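Before any number, I look at what sits around the reacting atoms. In `[O-:6][N+:4]#[C:5]C(F)(F)F`, a trifluoromethyl group stands on C5, the carbon of the nitrile oxide, while N4 joins C5 to O6. In `CC[C:8](=[O:9])C(F)(F)F`, the carbonyl carbon C8 carries a trifluoromethyl group and an ethyl group, and O9 is the carbonyl oxygen. The whole change is drawn as `FC(F)(F)[C:5]#[N+:4][O-:6].CC[C:8](C(F)(F)F)=[O:9]>>CC[C@@:8]1(C(F)(F)F)[O:6][N:4]=[C:5](C(F)(F)F)[O:9]1`.

As drawn, from left to right, this step is a 1,3-dipolar cycloaddition of a nitrile oxide to a carbonyl group.

C5-O9 forms and O6-C8 forms, and the product has a five-membered ring made of C8, O6, N4, C5 and O9. O9-C8 drops to a single bond, and N4-C5 drops from a triple to a double bond. How high is the barrier to this step? And when somebody quotes that barrier, which of its possible values do they mean?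

To fix the terms, what follows is electronic energy at ωB97M-V/def2-TZVP on geometries from B3LYP-D3(BJ)/def2-SVP in the gas phase, with each barrier counted from the separated molecules, wherever nothing else is named. The saddle point of this step comes out with a 12.2 kcal/mol barrier above the separated molecules, in electronic energy at ωB97M-V/def2-TZVP//B3LYP-D3(BJ)/def2-SVP in the gas phase.

Now the kind of energy, one term at a time. Zero-point energy brings a 12.9 kcal/mol barrier above the separated molecules, in electronic energy with zero-point energy at ωB97M-V/def2-TZVP//B3LYP-D3(BJ)/def2-SVP in the gas phase. Checked on the geometry's own method, at B3LYP-D3(BJ)/def2-SVP in the gas phase, electronic energy with zero-point energy in place of electronic energy moves the barrier, counted from the separated molecules, by 0.7 kcal/mol: the two values count as about the same. Enthalpy comes next, with a 12.3 kcal/mol barrier above the separated molecules, in enthalpy at ωB97M-V/def2-TZVP//B3LYP-D3(BJ)/def2-SVP in the gas phase. The matching comparison reads like this: at B3LYP-D3(BJ)/def2-SVP in the gas phase, enthalpy in place of electronic energy moves the barrier, counted from the separated molecules, by 0.1 kcal/mol: the two values count as about the same.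

The next term is the quantity tied to the rate of the step: what it costs to carry the reactants up to the saddle point once heat and the motions of the molecules are counted in.

The harmonic treatment gives a 26.9 kcal/mol barrier above the separated molecules, in free energy (harmonic, 1 atm) at ωB97M-V/def2-TZVP//B3LYP-D3(BJ)/def2-SVP in the gas phase. Changing only the standard state gives a 25.0 kcal/mol barrier above the separated molecules, in free energy (harmonic, 1 M) at ωB97M-V/def2-TZVP//B3LYP-D3(BJ)/def2-SVP in the gas phase. With the low modes treated separately, the calculation arrives at a 27.2 kcal/mol barrier above the separated molecules, in free energy (low modes after Grimme, 1 atm) at ωB97M-V/def2-TZVP//B3LYP-D3(BJ)/def2-SVP in the gas phase. The same low-mode treatment at the other standard state gives a 25.3 kcal/mol barrier above the separated molecules, in free energy (low modes after Grimme, 1 M) at ωB97M-V/def2-TZVP//B3LYP-D3(BJ)/def2-SVP in the gas phase. For that last kind of energy on the geometry's own method, at B3LYP-D3(BJ)/def2-SVP in the gas phase, free energy (low modes after Grimme, 1 M) in place of electronic energy raises the barrier, counted from the separated molecules, by 13.1 kcal/mol.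

What about the method itself, with the structures left alone? Level after level on the same structures (the saddle point and the minima on both sides, from B3LYP-D3(BJ)/def2-SVP), the barrier in electronic energy above the separated molecules in the gas phase reads 9.6 kcal/mol at B3LYP-D3(BJ)/def2-SVP, 10.8 kcal/mol at M06-2X/6-31G(d), 13.5 kcal/mol at PBE0-D3(BJ)/def2-TZVP, 16.8 kcal/mol at ωB97X-D/def2-TZVP and 12.2 kcal/mol at ωB97M-V/def2-TZVP. Taking the methods one at a time, from B3LYP-D3(BJ)/def2-SVP to M06-2X/6-31G(d)//B3LYP-D3(BJ)/def2-SVP the barrier, counted from the separated molecules, rises by 1.2 kcal/mol; both barriers are in electronic energy in the gas phase. Next, from B3LYP-D3(BJ)/def2-SVP to PBE0-D3(BJ)/def2-TZVP//B3LYP-D3(BJ)/def2-SVP the barrier, counted from the separated molecules, rises by 3.9 kcal/mol; both barriers are in electronic energy in the gas phase. Last, from B3LYP-D3(BJ)/def2-SVP to ωB97X-D/def2-TZVP//B3LYP-D3(BJ)/def2-SVP the barrier, counted from the separated molecules, rises by 7.2 kcal/mol; both barriers are in electronic energy in the gas phase.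

Where does the step lead? The path ends with a -29.4 kcal/mol reaction energy between the minima at the two ends of the path, in electronic energy at B3LYP-D3(BJ)/def2-SVP in the gas phase. The same path shows a -39.2 kcal/mol reaction energy between the minima at the two ends of the path, in electronic energy at ωB97M-V/def2-TZVP//B3LYP-D3(BJ)/def2-SVP in the gas phase.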